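`CC(C)(C)[C@@H:7]1[CH:5]=[CH:6][CH2:2][N:3]=[N:8]1>>CC(C)(C)/[CH:7]=[CH:5]\[CH:6]=[CH2:2].[N:3]#[N:8]`

`c1cc([C@@H:7]2[CH:5]=[CH:6][CH2:2][N:3]=[N:8]2)co1>>c1cc(/[CH:7]=[CH:5]\[CH:6]=[CH2:2])co1.[N:8]#[N:3]`

One class holds both reactions shown: taken from left to right as drawn, either one is a retro-Diels-Alder loss of dinitrogen from a 3,6-dihydropyridazine to a diene.

The single change between the two structures is the group on C7: the tert-butyl member has a tert-butyl group there, and the 3-furyl member has a 3-furyl group, joined through a carbon of its ring. Everything else in the drawing is the same for both. The left-hand side of each reaction is one molecule, a six-membered ring of four carbons and two nitrogens. In that ring C5 and C6 share a double bond, and so do N3 and N8. The right-hand side is two molecules: an open-chain diene running C7, C5, C6, C2, and dinitrogen, made of N3 and N8. Two bonds are gone on the right-hand side: C7-N8 and C2-N3 break. Among atoms that were already joined, C7-C5 rises to a double bond, C6-C2 rises to a double bond, and N3-N8 rises to a triple bond, while C5-C6 drops to a single bond. The changed group stands directly on an atom whose bonds change, on both sides of the arrow. On the left-hand side its carbon, C7, is the ring atom bonded to N8. On the right-hand side C7 is one end of the diene, and C2, the other end, carries no group.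

Reactants and products keep the structures optimised at B3LYP-D3(BJ)/def2-SVP, at whichever level their energy is computed; right-hand side less left-hand side, taken between the separate, relaxed molecules of the two sides: that is either member's reaction energy; neither the kind of energy nor the medium changes: each number is an electronic reaction energy in the gas phase; reaction energies are ranked with their signs, the more negative being the lower, and not ranked at 1.0 kcal/mol or less apart.

The reaction energies at B3LYP-D3(BJ)/def2-SVP are -28.9 kcal/mol (the tert-butyl member) and -36.5 kcal/mol (the 3-furyl member), so that the 3-furyl member lies 7.6 kcal/mol lower.

For the reaction energy at ωB97M-V/def2-TZVP the calculation returns -33.8 kcal/mol for the tert-butyl member and -39.5 kcal/mol for the 3-furyl member: the 3-furyl member is lower in reaction energy by 5.7 kcal/mol.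

On paper, the 3-furyl member's reaction forwards and the tert-butyl member's backwards add up to an exchange, whose energy is the 3-furyl member's reaction energy less the tert-butyl member's.

Putting ωB97M-V/def2-TZVP in place of B3LYP-D3(BJ)/def2-SVP shifts the tert-butyl member's reaction energy by -4.9 kcal/mol and the 3-furyl member's by -3.0 kcal/mol; the difference between the two changes by 1.9 kcal/mol, from -7.6 kcal/mol to -5.7 kcal/mol.

Within the class (315 counted pairs from 253 reactions), the median shift of a reaction energy is 4.5 kcal/mol in size, the median change of a difference 0.5 kcal/mol; eight in ten differences change by 1.2 kcal/mol or less; for the 240 pairs that can be ranked at B3LYP-D3(BJ)/def2-SVP, the ranking at ωB97M-V/def2-TZVP is the same in 201, reversed in none and too close to call in 39; the pairs counted for the class include this pair.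

If a further pair from the class is to be judged, no correction is applied: the difference at B3LYP-D3(BJ)/def2-SVP is taken over at ωB97M-V/def2-TZVP, and eight times out of ten that misses by 1.2 kcal/mol or less; of the 240 ranked pairs the ranking survives in 201; for a single reaction energy the median shift is 4.5 kcal/mol: at least twice a difference's 0.5 kcal/mol; the counts compare one setting with the other and give no verdict on either level.

For this pair the rule is off by 1.9 kcal/mol, a miss outside the 1.2 kcal/mol that covers eight pairs in ten; the ranking is the same both times: the 3-furyl member lies lower at B3LYP-D3(BJ)/def2-SVP and at ωB97M-V/def2-TZVP.

How often such an estimate holds was counted on some computed cases of the class; for further cases it may hold less often.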